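`C[C:8](/[CH:6]=[N:3]/c1ccncc1)=[N+:4]=[N-:9]`

Which bonds change between the labelled atoms when this open-chain alpha-diazoimine becomes a triazole? A methyl group sits on C8, the pyridine ring sits on N3 through its carbon para to the ring nitrogen, and C6, which links C8 to N3, carries one hydrogen: `C[C:8](/[CH:6]=[N:3]/c1ccncc1)=[N+:4]=[N-:9]>>C[c:8]1[cH:6][n:3](-c2ccncc2)[n:9][n:4]1`. As drawn, from left to right, this step is a ring closure of an alpha-diazoimine to a 1,2,3-triazole. In the reactant C8 is the carbon of the diazo unit: it is double-bonded to N4, which carries the formal positive charge, and N4 is double-bonded to the terminal N9, which carries the formal negative charge. C6 is the imine carbon, joined to C8 by a single bond and to N3 by a double bond. N3 has two neighbours, C6 and the pyridine carbon, and N9 has one, N4. One bond forms in this step: N3-N9, between the imine nitrogen and the diazo terminus. N3-C6 and N4-C8 drop to single bonds, and C6-C8 rises to a double bond. The product holds a new five-membered ring of C8, C6, N3, N9 and N4, in which N3 has three neighbours, C6, N9 and the pyridine carbon, and no atom carries a formal charge. One level throughout, B3LYP-D3(BJ)/def2-SVP, geometries and harmonic frequencies included; 298.15 K, an ideal gas at 1 atm; in this class one molecule passes through the saddle point; each barrier is taken from the minimum at the reactant end of the path. To the electronic barrier are added the changes in zero-point energy and thermal enthalpy and the entropy term, which is minus the temperature times the change in entropy. A correction of +0.8 kcal/mol leads from this step's barrier of 6.9 kcal/mol in electronic energy to 7.7 kcal/mol in free energy. Taken alone the entropy term amounts to +1.7 kcal/mol; with one molecule, translation is kept and rotation nearly so, and what changes is vibration. 38 of this class's steps give a median correction of +0.8 kcal/mol; their middle four fifths span +0.2 kcal/mol to +1.1 kcal/mol; the step told here lies inside that range. On a further step of the class add 0.8 kcal/mol to the electronic barrier and keep a margin of 0.6 kcal/mol: that held in at least four of five counted steps. 6.9 kcal/mol plus 0.8 kcal/mol makes 7.7 kcal/mol; computed: 7.7 kcal/mol; the gap, 0.0 kcal/mol, lies inside the margin.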